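The forecaster reasoned from one drawing, `C[C@@:3](c1ccc(Cl)cc1)([CH2:6][CH:9]=[CH2:8])[CH:5]=[CH2:1]>>C/[C:3](c1ccc(Cl)cc1)=[CH:5]\[CH2:1][CH2:8][CH:9]=[CH2:6]`, that the substitution at C3 should matter a great deal. As drawn, from left to right, this step is a Cope rearrangement.

C3 is a quaternary carbon: it carries a methyl group, a para-chlorophenyl group, the vinyl arm made of C5 and C1, and the allyl arm that runs from C6 through C9 to C8. Each arm ends in a terminal methylene carbon, C1 on one side and C8 on the other. As drawn, C6-C3 breaks and C8-C1 forms, the new bond joining the two arm ends. C3-C5 rises to a double bond and so does C9-C6, while C8-C9 and C5-C1 each drop to a single bond. The drawn product has a trisubstituted alkene between C3 and C5, with the aromatic ring on C3, and a terminal alkene between C9 and C6; the reactant has only isolated terminal alkenes.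

The forecaster reasoned that the aryl group on C3 should stabilise developing radical or partial allylic character in that half of the transition state. It expected C6-C3 to stretch somewhat beyond the distance in a symmetric parent system. The forecaster judged the step clearly exothermic because the product alkene would be conjugated with the ring. That should place the transition state on the early side, with the forming bond C8-C1 still long. The forecaster concluded that the barrier should lie noticeably below that of an unsubstituted hexadiene.

The calculation locates a chair transition state in which the reacting atoms form a ring of six atoms. Along the path the bonds change in one stage. At the product end the new bond has a C8-C1 distance of 1.55 Å at the product end of the path, and the transition state has a C8-C1 distance of 2.22 Å at the transition state. The forecast of 2.25 Å for C8-C1 turned out 0.03 Å too long, which counts as a hit. For the bond that breaks, the reactant end of the path has a C6-C3 distance of 1.57 Å at the reactant end of the path, and the transition state has a C6-C3 distance of 2.16 Å at the transition state. The forecast of 2.10 Å for C6-C3 turned out 0.06 Å too short, which counts as a hit.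

A second view of this structure needs a definition: by bond order is meant the Wiberg bond order in the IAO basis, by charge the IAO charge, at B3LYP-D3(BJ)/def2-SVP. The two bonds drawn as forming and breaking carry a C8-C1 bond order of 0.38 at the transition state and a C6-C3 bond order of 0.42. The arm through C9 shows a C9-C6 bond order of 1.43 and a C8-C9 bond order of 1.50. The arm through C5 shows a C3-C5 bond order of 1.33 and a C5-C1 bond order of 1.52. The quaternary carbon C3 carries a charge of 0.04 e on C3 at the reactant end of the path and a charge of 0.03 e on C3 at the transition state. C8-C1 stands at 39% of its change in bond order, and C6-C3 stands at 55% of its change in bond order. On average the two forming and breaking bonds stand at 47% of their change in bond order. The blind forecast that the transition state would be early does not hold: this is a central transition state.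

Now for the energies of the step. Unless something else is named, barriers are counted from the reactant at its lowest located minimum and given in electronic energy, in the gas phase, at ωB97M-V/def2-TZVP//B3LYP-D3(BJ)/def2-SVP. Between its two ends the step carries a -3.3 kcal/mol reaction energy at ωB97M-V/def2-TZVP//B3LYP-D3(BJ)/def2-SVP in the gas phase, in electronic energy, between the reactant and the product, each at its lowest located minimum. A continuum medium enters as well: the barrier, counted from the reactant at its lowest located minimum, moves by 0.3 kcal/mol on the way from the gas phase into a conductor-like polarizable continuum model of toluene, at B3LYP-D3(BJ)/def2-SVP, in electronic energy: the two values count as about the same. With the other medium, the barrier, counted from the reactant at its lowest located minimum, moves by 0.6 kcal/mol on the way from the gas phase into a conductor-like polarizable continuum model of acetonitrile, at B3LYP-D3(BJ)/def2-SVP, in electronic energy: the two values count as about the same. For the climb to the saddle point itself, on the geometries optimised at B3LYP-D3(BJ)/def2-SVP, the saddle point's and those of the minima on both sides, the barrier in electronic energy above the reactant at its lowest located minimum in the gas phase comes to 28.7 kcal/mol at B3LYP-D3(BJ)/def2-SVP, 30.4 kcal/mol at B3LYP/6-31G(d), 33.9 kcal/mol at M06-2X/6-31G(d), 36.9 kcal/mol at ωB97X-D/def2-SVP and 36.6 kcal/mol at ωB97M-V/def2-TZVP. The blind forecast of 28.0 kcal/mol for the barrier in electronic energy above the reactant at its lowest located minimum at ωB97M-V/def2-TZVP//B3LYP-D3(BJ)/def2-SVP in the gas phase turned out 8.6 kcal/mol too low.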